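In `N#Cc1cccc([C:2]2=[CH:1][CH2:11][CH:5]=[CH:9][CH2:4]2)c1>>N#Cc1cccc(-[c:2]2[cH:1][cH:11][cH:5][cH:9][cH:4]2)c1.[H][H]`, the bond to make is H11-H4 and the bonds to break are H11-C11 and C4-H4. As drawn, from left to right, this step is a loss of dihydrogen from a cyclohexa-1,4-diene to an arene. The left-hand molecule is a six-membered carbon ring, made up of C2, C1, C11, C5, C9 and C4, with a meta-cyanophenyl group on C2. Its double bonds are drawn at C1-C2 and C9-C5. C11 and C4 are the ring's two methylene carbons, and they face each other across the ring, three bonds apart either way round. H11 sits on C11 and H4 on C4, each beside a second hydrogen on the same carbon. C11 stands between C1 and C5, and each of those carries one hydrogen. C4 stands between C9, which carries one hydrogen, and C2, which carries the aryl group and no hydrogen. On the right stand two molecules. One is dihydrogen, made of H11 and H4. The other is a biaryl nitrile, with a benzene ring joined through C2 to the cyanophenyl ring. In that benzene ring, C11 and C4 carry one hydrogen each. C11-C1, C11-C5, C2-C4 and C4-C9 gain double-bond character. Reaction energies are differences between the separate, relaxed molecules of the two sides; only the level of the energy changes: the geometries are those of B3LYP-D3(BJ)/def2-SVP; all energies are electronic energies in the gas phase. For this step the calculation gives a reaction energy of -2.8 kcal/mol at B3LYP/def2-SVP and of -1.5 kcal/mol at B3LYP-D3(BJ)/def2-SVP: a shift of +1.3 kcal/mol. For this class (117 counted steps), the median shift is +1.3 kcal/mol, with eight of ten between +1.2 kcal/mol and +1.9 kcal/mol; this step is among those counted and lies inside that span. For a further step in this class, the class's rule gives its reaction energy at B3LYP-D3(BJ)/def2-SVP as the one at B3LYP/def2-SVP plus 1.3 kcal/mol; the margin is 0.6 kcal/mol (how far the span above reaches from its median); the margin is on the shift between the two levels alone, not on how accurate either level is. Worked on this step, -2.8 kcal/mol plus 1.3 kcal/mol makes -1.5 kcal/mol: the value at B3LYP-D3(BJ)/def2-SVP, to the tenth.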